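`[C:8](C)([CH2:2][C:4](=[O:7])[NH:3][c:6]1[cH:1]cc(c(F)c1N)NCc1ccc(cc1)C(F)(F)F)(C)C`

Start with the link C4-N3, between the carbonyl carbon and the nitrogen that carries the aromatic ring. `[C:8](C)([CH2:2][C:4](=[O:7])[NH:3][c:6]1[cH:1]cc(c(F)c1N)NCc1ccc(cc1)C(F)(F)F)(C)C` The step is a turn around the bond from carbon to nitrogen of an N-aryl amide. N3 holds H3 and the ring carbon C6, while C4 holds O7 and the methylene C2, which leads on to the tert-butyl centre C8. The source of both geometries and energies is OrbMol v2, which is a neural network potential.

A forecaster was handed the structures, the kind of step and a remark on the starting form, and no number. The forecaster took C4-N3 for an amide bond whose turning had to break the overlap between the nitrogen lone pair and the carbonyl. At the outset the forecaster placed the ring beside C2, in the less favoured cis amide, crowded against the chain with its tert-butyl group and pushed out of the amide plane. At the finish the forecaster saw the usual trans anilide, with chain and ring far apart and O7 perhaps touching the ring hydrogen on C1 or the neighbouring amino group, and judged the step downhill. The barrier from that crowded start seemed lower than for a simple alkyl amide, as the aryl group already competed for the lone pair, though the electron-rich ring competed less well and an amino hydrogen could ease the top. At the top the forecaster pictured the axis giving up its double-bond character and stretching toward a single bond on a pyramidal nitrogen.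

Turn now to the calculation. OrbMol v2 mimics ωB97M-V in def2-TZVPD. Which atoms change sides along the way? H3 and C6 trade places: H3 is on the side of O7 at the outset, C6 at the finish. At the outset the torsion angle O7-C4-N3-H3 is about -5°, at the top 70°, at the finish about 170°. At the outset the torsion angle O7-C4-N3-C6 is about -170°, at the top -51°, at the finish about 10°. At the top H3 and C6 straddle the carbonyl plane and lean toward O7. What happens at the axis? C4-N3 is 1.38 Å at the outset, 1.47 Å at the top and 1.38 Å at the finish. At the top the total of the bond angles around N3 comes to about 330°; it is 358° at the outset and 356° at the finish. C4-O7 is 1.20 Å at the top, against 1.22 Å at the outset and 1.21 Å at the finish. The departure from flat about N3-C6 is about 75° at the outset, about 80° at the top and about 75° at the finish. What else moves? A turn about C2-C4 comes with the motion. At the top the torsion C8-C2-C4-O7 comes to 1°; it is about 80° at the outset and about -75° at the finish.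

What does the passage cost you? The measure is gas-phase electronic energy, from the first minimum, if nothing else is said. The path crosses a saddle point 17.3 kcal/mol above the start in electronic energy. One initial conformer lies behind the barrier. On the barrier in electronic energy the forecaster gave 14.0 kcal/mol, which is 3.3 kcal/mol too low. Just one of the two paths over the top was calculated. The same profile holds a return barrier of 13.8 kcal/mol in electronic energy. The calculation also gives 16.1 kcal/mol as the free energy of activation at 298 K and one atmosphere (Grimme's treatment of low modes). And where does the step end up? Counted from the start, the final form is 3.5 kcal/mol higher in electronic energy. The free energy of the step at 298 K comes to 1.6 kcal/mol. The guess of -3.0 kcal/mol for end minus start in electronic energy turned out 6.5 kcal/mol too low. And the axis? The guess of 1.44 Å for the axis at the transition state ended up 0.03 Å too short.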